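The forecaster had the two drawn structures, the list of bonds that change, the method and the question asked. It had no geometry, no energy and no orbital from the calculation. What can be read off the drawings is this. Partner A is `[CH2:4]=[CH:3]/[CH:1]=[CH:7]/[N+](=O)[O-]`, which bears C1, C3, C4 and C7, and partner B is `O=C1[CH:9]=[CH:8]CO1`, which bears C8 and C9. In partner A the nitro group sits on C7, at one end of the four-carbon chain that runs from C7 through C1 and C3 to the methylene end C4. In partner B the ring double bond C8-C9 lies inside a five-membered lactone, with C9 joined to the carbonyl carbon and C8 one position further out. The whole change is `O=[N+]([O-])/[CH:7]=[CH:1]/[CH:3]=[CH2:4].O=C1OC[CH:8]=[CH:9]1>>O=C1OC[C@H:8]2[CH2:4][CH:3]=[CH:1][C@H:7]([N+](=O)[O-])[C@@H:9]12`. C4-C8 forms and C7-C9 forms, and in the same step C3-C1 rises to a double bond while C4-C3, C1-C7 and C8-C9 each drop to a single bond. The product is a cyclohexene fused to the lactone ring.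

On the barrier, the forecaster reasoned that both molecules carry a group that pulls electrons away. It thought that neither would offer the other a high filled orbital, so the interaction should be weak in both directions. The climb was therefore expected to be above that of a plain diene with a plain alkene.

On the two new bonds, the forecaster argued that the nitro group should drain C7 and leave C4 as the diene end readier to bond. It judged that C8 would be the more electrophilic end of the lactone double bond. From this it expected C4-C8 to be the shorter of the two contacts at the transition state and C7-C9 to be the longer.

On the position of the transition state, the forecaster reasoned that the climb would be large and the new bonds still long and uneven, so it guessed a central saddle point.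

Now to the calculation. The reacting atoms form a ring of six atoms in an exo transition state, and the path has a single stage. The optimised saddle point has C4-C8 measuring 2.17 Å at the transition state. For this contact, the forecast of 2.15 Å for C4-C8 was 0.02 Å too short, which counts as a hit. The other new bond appears as C7-C9 measuring 2.33 Å. The forecast of 2.45 Å for C7-C9 was 0.12 Å too long, which counts as a hit.

The energy comes next, and it needs a convention: energies are given in electronic energy at ωB97M-V/def2-TZVP//B3LYP-D3(BJ)/def2-SVP in the gas phase, unless something else is named, and a barrier is counted from the separated molecules. The climb from the two free molecules comes out as a 23.1 kcal/mol barrier in electronic energy above the separated molecules at ωB97M-V/def2-TZVP//B3LYP-D3(BJ)/def2-SVP in the gas phase. On that height, the blind forecast of 25.0 kcal/mol for the barrier in electronic energy above the separated molecules at ωB97M-V/def2-TZVP//B3LYP-D3(BJ)/def2-SVP in the gas phase was 1.9 kcal/mol too high, which counts as a hit.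

What remains is where on the path the saddle point lies. A word on terms: by bond order is meant the Wiberg bond order in the IAO basis, by charge the IAO charge, at B3LYP-D3(BJ)/def2-SVP. Counted this way, C4-C8 has covered 39% of the way to its product bond order at the transition state, and C7-C9 has covered 29% of the way to its product bond order. In the computed structure on average the two forming bonds stand at 34% of their change in bond order. As to the position of the transition state, the blind forecast that the transition state would be central does not hold: the saddle point is early.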